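`[F:6][C:3][F:9].CO[C:4]#[C:2]C(F)(F)F`

C4 of the alkyne carries a methoxy group through its oxygen, and C2, the other carbon of the triple bond, carries a trifluoromethyl group. C3, in the other reactant, carries two fluorine atoms, F6 and F9, and nothing else. The reaction as drawn is `[F:6][C:3][F:9].CO[C:4]#[C:2]C(F)(F)F>>CO[C:4]1=[C:2](C(F)(F)F)[C:3]1([F:6])[F:9]`. As drawn, from left to right, this step is an addition of a singlet carbene to an alkyne (a cyclopropene forms). Two bonds form, C3-C4 and C3-C2. The molecule on the right holds a ring of three atoms.

What should these groups do? The forecaster reasoned that the fluorine lone pairs would stabilise the carbene and leave it a mild electrophile. The forecaster expected an alkyne to be a less willing partner than an alkene. It judged that the barrier above the complex should be set by those two things. The oxygen on C4 should make C2 the electron-rich end of the triple bond, and the trifluoromethyl group should leave that polarisation in place. The forecaster concluded that the carbene would reach for C2, so that C3-C2 would form ahead of C3-C4. The forecaster expected an early transition state with both new bonds still long, since the addition should be exothermic overall. The path should run in one stage, as a single continuous motion toward the ring.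

The calculation takes over here. What follows is electronic energy at B3LYP-D3(BJ)/def2-SVP in the gas phase, with each barrier counted from the complex of the two partners, wherever nothing else is named. Bond orders are Wiberg bond orders in the IAO basis.

How far is C3 from C4 and C2 near the start of the stretch? 3% into the stretch of the path in which the bonds change, the electronic energy at B3LYP-D3(BJ)/def2-SVP in the gas phase stands at 3.6 kcal/mol above the complex of the two partners; C3-C4 is 2.50 Å long (bond order 0.07), C3-C2 is 2.79 Å long (0.08).

Where does the transition state lie? 31% of the stretch of the path in which the bonds change lies before the transition state. The blind forecast that the transition state would be early holds: the two forming bonds have made 31% of their change in bond order at the transition state, on average: by that measure (under 40% early, over 60% late) it is early; where it lies on the way, in per cent of the stretch, is another measure.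

How high does the saddle point stand? The calculation gives a barrier of 12.8 kcal/mol in electronic energy above the complex of the two partners at ωB97M-V/def2-TZVP//B3LYP-D3(BJ)/def2-SVP in the gas phase. The path itself has a barrier of 7.7 kcal/mol in electronic energy above the complex of the two partners at B3LYP-D3(BJ)/def2-SVP in the gas phase. The blind forecast of 12.0 kcal/mol for the barrier in electronic energy above the complex of the two partners at B3LYP-D3(BJ)/def2-SVP in the gas phase proved 4.3 kcal/mol too high.

Do C3-C4 and C3-C2 change together or one after the other? C3-C4 has made half of its change by 38% of the stretch of the path in which the bonds change. C3-C2 has made half of its change by 49% of that stretch. The blind forecast that C3-C2 would change before C3-C4 along the path has these numbers leaning against it: they put C3-C4 ahead, though not by enough on every measure for a firm call.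

Now the shape of the path. The forecast that the path would run in one stage holds: along the path the bonds change in one stage.

How long are C3-C4 and C3-C2 near the close of the stretch? 98% into the stretch of the path in which the bonds change, the electronic energy at B3LYP-D3(BJ)/def2-SVP in the gas phase stands at 32.7 kcal/mol below the complex of the two partners; C3-C4 is 1.42 Å long (bond order 1.02), C3-C2 is 1.63 Å long (0.85).

From the point at 98% of that stretch the energy has 24.1 kcal/mol yet to fall to the minimum at the product end of the path. The step has a reaction energy that comes to -56.8 kcal/mol in electronic energy between the minima at the two ends of the path at B3LYP-D3(BJ)/def2-SVP in the gas phase.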